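The bonds to be made and broken are those of `Clc1ccccc1C[S:4][O:3][CH2:1][C:5]#[CH:2]>>Clc1ccccc1C[S@@:4]([CH:2]=[C:5]=[CH2:1])=[O:3]`: C2-S4 is new on the right, and C1-O3 is gone.

As drawn, from left to right, this step is a [2,3]-sigmatropic rearrangement of a propargylic sulfenate to an allenyl sulfoxide.

What is the molecule on the left? S4 has two neighbours, O3 and the methylene carbon of an ortho-chlorobenzyl group. O3 links S4 to C1, a methylene carbon. C1 is bonded to C5, and C5 carries a triple bond to C2, the end carbon of the chain, which bears one hydrogen.

What is the molecule on the right? S4 now has three neighbours: O3, C2 and the benzylic methylene carbon. The drawing gives S4 a defined configuration. C2 bears one hydrogen, C1 is a methylene end, and C5 stands between them with no hydrogen, as the middle atom of the allene.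

How do the remaining drawn bonds compare? C5-C1 is single on the left and double on the right. O3-S4 is single on the left and double on the right. C2-C5 is triple on the left and double on the right.

Which atoms make up the reacting ring? S4, O3, C1, C5 and C2 form a ring of five atoms at the transition state.

All energies are electronic energies in the gas phase; a reaction energy is the difference between the reactant and the product, each at its lowest located minimum; one set of geometries, optimised at B3LYP-D3(BJ)/def2-SVP, serves both levels.

For this step the calculation gives a reaction energy of 1.4 kcal/mol at B3LYP-D3(BJ)/def2-SVP and of -5.4 kcal/mol at ωB97M-V/def2-TZVP; the shift is -6.8 kcal/mol; the reaction energy's sign turns between the two levels.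

Among the 89 steps counted for this class, the same change of level shifts the reaction energy by -7.8 kcal/mol in the median, by -9.2 kcal/mol to -6.7 kcal/mol in eight of ten; among those counted, this step lies inside that span.

With a further step of this class in hand, the class's rule gives its reaction energy at ωB97M-V/def2-TZVP as the one at B3LYP-D3(BJ)/def2-SVP less 7.8 kcal/mol; the margin is 1.4 kcal/mol (how far the span above reaches from its median); the margin is on the shift between the two levels alone, not on how accurate either level is.

For this step the rule yields 1.4 kcal/mol less 7.8 kcal/mol, that is -6.4 kcal/mol; the calculation at ωB97M-V/def2-TZVP has -5.4 kcal/mol; the difference, 1.0 kcal/mol, is inside the margin.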